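`C[N+:8]([B-:4](F)(F)[CH2:1][C:3](c1c(F)c(F)c(F)c(F)c1F)=[CH2:7])=[CH2:6]`

Same in both reactions: the whole frame around the reacting atoms. B4 carries two fluorines and stands between N8 and C1. N8 also carries a methyl group and a double bond to the methylene end C6. C1 is bonded to C3, and C3 has a double bond to the methylene end C7. Drawn out for the pentafluorophenyl member, the step is `C[N+:8]([B-:4](F)(F)[CH2:1][C:3](c1c(F)c(F)c(F)c(F)c1F)=[CH2:7])=[CH2:6]>>C[N:8]([B:4](F)F)[CH2:6][CH2:7][C:3](c1c(F)c(F)c(F)c(F)c1F)=[CH2:1]`. Reading across the arrow: C7-C6 is a new bond, C1-B4 is lost, C3-C1 rises to a double bond, C7-C3 drops to a single bond, N8-C6 drops to a single bond. B4 and N8 stay bonded, and boron keeps its two fluorines.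

The one change is the group on C3: pentafluorophenyl there, 2-furyl in the other reactant, `[CH2:7]=[C:3]([CH2:1][B-:4](F)(F)[N+:8](=[CH2:6])C)c1ccco1`. C3 itself gains and loses no bond in the drawing. It does sit next to C7, which gains one, and next to C1, which loses one. The group hangs between the two ends of the change, with C3 between it and each end.

Open points for me: how high is the barrier in each member? At the transition state, what does the swap do to C7-C6, and what to C1-B4?

Convention for these notes: what follows is electronic energy at ωB97M-V/def2-TZVP on geometries from B3LYP-D3(BJ)/def2-SVP in the gas phase, with each barrier counted from the reactant at its lowest located minimum, wherever nothing else is named. In the calculation, from the 2-furyl member to the pentafluorophenyl member the barrier in electronic energy above the reactant at its lowest located minimum at ωB97M-V/def2-TZVP//B3LYP-D3(BJ)/def2-SVP in the gas phase goes up by 4.1 kcal/mol, from 7.0 kcal/mol to 11.1 kcal/mol.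

Now the two saddle points, one bond at a time. By bond order is meant the Wiberg bond order in the IAO basis, by charge the IAO charge, at B3LYP-D3(BJ)/def2-SVP. Take the forming bond on C7: C7-C6 at the transition state of the pentafluorophenyl member, 2.09 Å, is shorter than that bond at the transition state of the 2-furyl member, 2.14 Å. Then the breaking bond on C1: C1-B4 at the transition state of the pentafluorophenyl member, 1.79 Å, is longer than that bond at the transition state of the 2-furyl member, 1.74 Å. Inside the 2-furyl member the two bonds can be set against each other: C7-C6 is further along than C1-B4 at the transition state of the 2-furyl member. Placed on the path, the transition state is early in both members.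

Charges on the reacting atoms are the next thing to check: the two members are about the same in the charge on C7, the charge on C1, the charge on B4 and the charge on C6, all at the transition state. Now the end of the step: the reaction energy in electronic energy between the reactant and the product, each at its lowest located minimum at ωB97M-V/def2-TZVP//B3LYP-D3(BJ)/def2-SVP in the gas phase for the 2-furyl member, -24.0 kcal/mol, and that for the pentafluorophenyl member, -23.2 kcal/mol, are about the same. Another pair of barriers goes beside these: the barrier in electronic energy above the reactant at its lowest located minimum at B3LYP-D3(BJ)/def2-SVP in the gas phase for the 2-furyl member, 3.3 kcal/mol, is lower than that for the pentafluorophenyl member, 7.1 kcal/mol.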